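`C[C:10]1=[C:5](C#N)[C@H:6]2[CH2:1][CH2:7][C@@H:4]1[C:3](Cl)=[CH:11]2`

A methyl group on C10 and a chlorine atom on C3 sit next to the reacting atom C4, and a cyano group on C5 sits next to the reacting atom C6, in the step `C[C:10]1=[C:5](C#N)[C@H:6]2[CH2:1][CH2:7][C@@H:4]1[C:3](Cl)=[CH:11]2>>C[c:10]1[cH:4][c:3](Cl)[cH:11][cH:6][c:5]1C#N.[CH2:7]=[CH2:1]`. The step drawn here, read from left to right, is a retro-Diels-Alder loss of an alkene from a bicyclooctadiene to an arene. The reactant `C[C:10]1=[C:5](C#N)[C@@H:6]2[CH:11]=[C:3](Cl)[C@H:4]1[CH2:7][CH2:1]2` is a bicyclic diene whose two bridgehead carbons, C4 and C6, each carry one hydrogen. Three two-carbon bridges link them: C10 and C5, joined by a double bond; C3 and C11, also joined by a double bond, with one hydrogen on C11; and the two methylene groups C7 and C1. On the product side stand two separate molecules: the arene `C[c:10]1[cH:4][c:3](Cl)[cH:11][cH:6][c:5]1C#N`, a benzonitrile with the methyl group ortho and the chlorine para to the cyano group, and ethene `[CH2:7]=[CH2:1]`. Two bonds break, C6-C1 and C4-C7, and these are the two links of the methylene bridge to the bridgeheads. C7-C1 rises to a double bond in ethene. In the six-membered ring of C3, C4, C10, C5, C6 and C11, the bonds C6-C11, C6-C5, C3-C4 and C4-C10 gain double-bond character, and C11-C3 and C10-C5, drawn double in the reactant, end as ring bonds of the arene. Electronic energies in the gas phase are used throughout; both levels are run on one set of geometries, from B3LYP-D3(BJ)/def2-SVP; reaction energies are differences between the separate, relaxed molecules of the two sides. At B3LYP-D3(BJ)/def2-SVP this step's reaction energy is 3.1 kcal/mol; at ωB97M-V/def2-TZVP it is 6.0 kcal/mol: a shift of +2.9 kcal/mol. For this class (174 counted steps), the median shift is +3.6 kcal/mol and eight of ten fall between +2.5 kcal/mol and +5.3 kcal/mol; among those counted, this step lies inside that span. With a further step of this class in hand, add 3.6 kcal/mol to the value at B3LYP-D3(BJ)/def2-SVP, and the result estimates that step's reaction energy at ωB97M-V/def2-TZVP, allowing 1.7 kcal/mol (how far that span reaches from its median); that margin is on the change of level alone. For this step the rule yields 3.1 kcal/mol plus 3.6 kcal/mol, that is 6.7 kcal/mol; the value computed at ωB97M-V/def2-TZVP is 6.0 kcal/mol; the two values lie 0.7 kcal/mol apart, inside the margin; without the median shift the two values lie 2.9 kcal/mol apart.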